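`C/[N:3]=[C:1](\c1ccccc1)[O:6][c:2]1ccccc1>>C[N:3]([C:1](c1ccccc1)=[O:6])[c:2]1ccccc1`

`C/[N:3]=[C:1](\CC#N)[O:6][c:2]1ccccc1>>C[N:3]([C:1](CC#N)=[O:6])[c:2]1ccccc1`

One class holds both reactions shown: taken from left to right as drawn, either one is a Chapman rearrangement.

One swap between the two structures: the group on C1. The phenyl member has a phenyl ring there; the cyanomethyl member has a cyanomethyl group, a methylene carbon carrying a cyano group. The rest of the drawing is shared, and one description does for both reactions.

Left-hand side: a single molecule with C1 double-bonded to N3 and single-bonded to O6. N3 carries a methyl group, and O6 links C1 to a phenyl ring through the ring carbon C2. Right-hand side: an amide, again a single molecule, with C1 double-bonded to O6 and single-bonded to N3, and N3 bearing both the methyl group and the ring that holds C2.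

The bond the right-hand side has and the left-hand side lacks is C2-N3; the one that is gone is C2-O6.

Position of the changed group, same on both sides: directly on C1, itself an atom whose bonds differ between the two sides. C1 stands next to O6 and N3, the two atoms that hold C2 on one side or the other. The atom bonded to C1 is a ring carbon in the phenyl member and the methylene carbon in the cyanomethyl member. In the cyanomethyl member the cyano group stands one carbon further off from C1.

Lower means further towards the negative; at 1.0 kcal/mol or less apart, two reaction energies are too close to call; structures are not part of the comparison: reactants and products are those optimised at B3LYP-D3(BJ)/def2-SVP for both levels; a reaction energy is, for both members, the difference between the reactant and the product, each at its lowest located minimum, left-hand side subtracted from right-hand side; only the level changes; the reaction energies stay electronic and in the gas phase.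

Taken at B3LYP/def2-SVP, the reaction energy is -18.8 kcal/mol in the phenyl member's case and -20.3 kcal/mol in the cyanomethyl member's; the cyanomethyl member's reaction energy is the lower of the two, by 1.5 kcal/mol.

At B3LYP-D3(BJ)/def2-SVP the phenyl member shows a reaction energy of -22.1 kcal/mol, the cyanomethyl member one of -23.1 kcal/mol; the two differ by 1.0 kcal/mol: too close to call.

The difference, the cyanomethyl member's reaction energy less the phenyl member's, is itself a reaction energy: that of a formal exchange, the cyanomethyl member's reaction run forwards and the phenyl member's run backwards.

On going from B3LYP/def2-SVP to B3LYP-D3(BJ)/def2-SVP the reaction energy of the phenyl member shifts by -3.3 kcal/mol, the one of the cyanomethyl member by -2.8 kcal/mol; that takes the difference from -1.5 kcal/mol to -1.0 kcal/mol: a change of 0.5 kcal/mol.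

In this class, where 178 pairs of 132 reactions are counted, 0.4 kcal/mol is the median size of a difference's change, 2.3 kcal/mol that of a reaction energy's shift; in eight pairs out of ten the change is 1.4 kcal/mol or less; for the 90 pairs that can be ranked at B3LYP/def2-SVP, the ranking at B3LYP-D3(BJ)/def2-SVP is the same in 56, reversed in none and too close to call in 34; this pair is part of that count.

Looking ahead to the next pair of this class, take the difference as it stands at B3LYP/def2-SVP and use that value at B3LYP-D3(BJ)/def2-SVP: eight pairs out of ten stay within 1.4 kcal/mol; the ranking is kept in 56 of 90 ranked pairs; single reaction energies are shifted at least twice as much, 2.3 kcal/mol against 0.4 kcal/mol in the median; agreement between the two settings is counted; the accuracy of either level is a separate matter.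

Held against that rule, this pair's difference changes by 0.5 kcal/mol, within the rule's 1.4 kcal/mol; the cyanomethyl member lies lower at B3LYP/def2-SVP, while at B3LYP-D3(BJ)/def2-SVP no lower member can be named.

How often such an estimate holds was counted on some computed cases of the class; for further cases it may hold less often.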